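Let us read the bonds that change off the drawing: `[H]/[N:9]=[C:1](\C)C/[N:3]=[CH:5]\O>>C[C:1]12C[N:3]1[CH:5](O)[NH:9]2`. On the left we have an open chain, a methyl ketimine joined through a methylene group to a second imine whose carbon carries a hydroxyl group. On the right we have two fused rings. Two bonds form, C1-N3 and C5-N9, and each of the two double bonds between carbon and nitrogen is drawn single in the product.

Atom by atom, the IAO charge, at B3LYP-D3(BJ)/def2-SVP, in e at the reactant end of the path, then at the transition state, then at the product end: C1 0.21, 0.24, 0.22; N9 -0.42, -0.33, -0.46; C5 0.23, 0.29, 0.29; N3 -0.38, -0.54, -0.36.

N3 is the nitrogen next to the methylene group; in the product it is the nitrogen shared by both rings, and of the three places it is at the transition state that N3 is most negative: by 0.16 e against the reactant end of the path, by 0.18 e against the product end.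

Once more in the order reactant end of the path, transition state, product end, the bonds that change have these Wiberg orders (IAO basis, at B3LYP-D3(BJ)/def2-SVP): C1-N3 0.02, 0.38, 0.91; C5-N9 0.00, 0.83, 0.98; C1-N9 1.89, 1.35, 0.97; C5-N3 1.80, 1.08, 0.92.

C5-N9 joins the carbon that bears the hydroxyl group to the nitrogen that bears a hydrogen, while C1-N3 joins the carbon that bears the methyl group to the nitrogen of the other imine. At the saddle point these four reacting atoms form a ring of four, and among the bonds that form or break the one furthest along at the transition state is C5-N9, which forms, at 85% of its change in bond order; the one least far along is C1-N3, which forms, at 40%.

The synchronicity at the transition state is 0.64: it is counted only over the bonds that form or break (C1-N3 and C5-N9), not over those that only change their order, and 1 would mean that all of them have gone through the same share of their change in bond order.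

Reactant end of the path, transition state, product end: in that order, the sum of the Wiberg orders of the changing bonds that end at one atom: N3 (C1-N3 and C5-N3): 1.82, 1.46, 1.83, the transition state's the lowest of the three.

Of every 100 labelled atoms, in the steps computed for this set as this one was, that have two or more changing bonds and are more negative at the transition state than at either end of the path, the sum of these bonds' orders is lowest at the transition state, by 0.10 or more against both ends, in 95, neither lowest nor highest by that much in 5, and highest in 0; N3 is one of the 95 with the lowest sum at the transition state.

For this closure of the chain onto itself through C1-N3 and C5-N9 the calculation gives a barrier of 58.4 kcal/mol in electronic energy above the minimum at the reactant end of the path at ωB97M-V/def2-TZVP//B3LYP-D3(BJ)/def2-SVP in the gas phase.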